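Question: for the ring contraction `[H]/N=[C:7]1/C[CH:5]=[C:9](C)[O:3]1>>[H]/N=[C:7]1/C[CH:5]1[C:9](C)=[O:3]`, how high is the barrier, and how does that number move when the same stationary points are evaluated at other levels of theory?

Answer. Two bonds carry the change in connectivity. C7-C5 forms and C7-O3 breaks. Two neighbouring bonds adjust with them: C9-O3 rises to a double bond and C9-C5 drops to a single bond.

In the reactant `[H]/N=[C:7]1/C[CH:5]=[C:9](C)[O:3]1`, O3 is a ring atom that links the imine carbon C7 to C9, and C9 bears a methyl group and is doubly bonded to C5. A methylene group joins C5 to C7 on the other side, so the ring has five members. In the product `[H]/N=[C:7]1/C[CH:5]1[C:9](C)=[O:3]`, C7 has given up O3 and is attached to C5. C7, the methylene carbon and C5 now make a ring of three carbons, and C9 with its methyl group and O3 hangs from C5 as an acetyl group. The imine nitrogen stays on C7 throughout. C7 thus migrates from O3 to C5 across the C9 bridge, and at the saddle point the reacting atoms C7, O3, C9 and C5 form a ring of four atoms.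

Two things are open. How high does the saddle point lie above the reactant minimum? By how much does that height move from one level to the next?

The convention comes before any energy: the level is B3LYP-D3(BJ)/def2-SVP in the gas phase and the energies are given in electronic energy, unless something else is named; a barrier is counted from the minimum at the reactant end of the path. The saddle point and both minima were optimised there, and every other level is a single point on those geometries.

For the barriers, the calculation finds that with the saddle point and the minima on both sides kept as optimised at B3LYP-D3(BJ)/def2-SVP, the barrier in electronic energy above the minimum at the reactant end of the path in the gas phase comes to 55.8 kcal/mol at B3LYP/def2-SVP, 58.2 kcal/mol at M06-2X/def2-TZVP, 57.7 kcal/mol at ωB97M-V/def2-TZVP and 55.4 kcal/mol at B3LYP-D3(BJ)/def2-SVP.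

The reaction energies take the same order of levels. With the plain functional the calculation gives a reaction energy of 28.4 kcal/mol in electronic energy between the minima at the two ends of the path at B3LYP/def2-SVP//B3LYP-D3(BJ)/def2-SVP in the gas phase. At the level of the geometries it gives a reaction energy of 28.6 kcal/mol in electronic energy between the minima at the two ends of the path at B3LYP-D3(BJ)/def2-SVP in the gas phase. Next comes a reaction energy of 28.7 kcal/mol in electronic energy between the minima at the two ends of the path at M06-2X/def2-TZVP//B3LYP-D3(BJ)/def2-SVP in the gas phase. The remaining level yields a reaction energy of 29.6 kcal/mol in electronic energy between the minima at the two ends of the path at ωB97M-V/def2-TZVP//B3LYP-D3(BJ)/def2-SVP in the gas phase.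

Now the shifts of the barrier against the level of the geometries. As for the dispersion correction, at B3LYP-D3(BJ)/def2-SVP, in electronic energy, the D3(BJ) dispersion term moves the barrier, counted from the minimum at the reactant end of the path, by 0.4 kcal/mol, which counts as about the same. For the next functional, going from B3LYP-D3(BJ)/def2-SVP to M06-2X/def2-TZVP//B3LYP-D3(BJ)/def2-SVP, in electronic energy in the gas phase, raises the barrier, counted from the minimum at the reactant end of the path, by 2.8 kcal/mol. For the remaining one, going from B3LYP-D3(BJ)/def2-SVP to ωB97M-V/def2-TZVP//B3LYP-D3(BJ)/def2-SVP, in electronic energy in the gas phase, raises the barrier, counted from the minimum at the reactant end of the path, by 2.3 kcal/mol.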